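Question: in the step `C[C:3]1(C)[C:5](=O)[O:1][C@@H:6]1c1ccc(C(F)(F)F)cc1>>C[C:3](C)=[C:5]=O.FC(F)(F)c1ccc([CH:6]=[O:1])cc1`, which bonds are lost, which become double bonds, and what stands on each side of the arrow?

Answer: C3 carries two methyl groups and stands next to both C5, the carbonyl carbon, and C6. C6 carries one hydrogen and a benzene ring, and that ring bears a trifluoromethyl group in the para position. O1 is the ring oxygen, bridging C5 and C6.

As drawn, from left to right, this step is a [2+2] cycloreversion of a beta-lactone to a ketene and a carbonyl compound.

The reactant `CC1(C)C(=O)O[C@@H]1c1ccc(C(F)(F)F)cc1` is a single molecule built on a four-membered ring. The product side holds two separate molecules. One is the ketene `C[C:3](C)=[C:5]=O`, with the two methyl groups on C3. The other is the aromatic aldehyde `FC(F)(F)c1ccc([CH:6]=[O:1])cc1`, in which C6 is the aldehyde carbon and O1 the aldehyde oxygen.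

Two bonds break: C3-C6 and O1-C5. The drawing shows no new bond between atoms that are unbonded in the reactant. C3-C5 rises to a double bond, giving the ketene its carbon-carbon double bond. C6-O1 rises to a double bond, giving the aldehyde its carbonyl group. C6 is a stereocentre in the reactant as drawn, and it is a flat carbonyl carbon in the aldehyde.

Everything here is at B3LYP-D3(BJ)/def2-SVP in the gas phase, the geometries and harmonic frequencies too; the class is one in which one molecule becomes two; the two reaction energies told here are taken between the separate, relaxed molecules of the two sides, as the product side's energy less the reactant side's; free energies are for ideal gases at 298.15 K, each species at 1 atm. The electronic reaction energy of this step, 32.4 kcal/mol, becomes 14.4 kcal/mol in free energy: the correction amounts to -18.0 kcal/mol. One molecule ends as two, so vibration has turned into free motion: the entropy term alone comes to -15.0 kcal/mol; the rest of the correction, -3.0 kcal/mol, is zero-point energy and thermal enthalpy. Taking every class together, over 8,144 computed steps in which one molecule becomes two, none larger than 24 non-hydrogen atoms, the median correction is -15.1 kcal/mol, four in five from -17.1 kcal/mol to -13.3 kcal/mol; without a class to go by, the estimate is the electronic reaction energy less 15.1 kcal/mol, give or take 2.0 kcal/mol. That margin comes from the steps counted, most of which lose a small molecule, and does not hold for every class: many steps that split a molecule take off about 18 kcal/mol. Among 167 counted steps of this class the median correction is -17.5 kcal/mol; -18.4 kcal/mol to -16.9 kcal/mol holds four in five; this step's own correction lies inside that range. Knowing the class sharpens the estimate: take 17.5 kcal/mol off the electronic reaction energy of a further step to reach the one in free energy, margin 0.9 kcal/mol (how far that range reaches from its median); a margin here is on the correction alone, not on the reaction energy's own accuracy. For this step the coarser estimate is 17.3 kcal/mol, the computed value 14.4 kcal/mol: 2.9 kcal/mol away, outside the coarser rule's margin of 2.0 kcal/mol. With the class known, 32.4 kcal/mol less 17.5 kcal/mol comes to 14.9 kcal/mol, which leaves 0.5 kcal/mol to the computed 14.4 kcal/mol, inside the class's margin of 0.9 kcal/mol; on this step the class's rule is the closer of the two.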